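As drawn, `CC(=O)O[C:8]1=[C:2](C)[CH2:4][S:5](=O)(=O)[CH2:1]1` is a five-membered ring in which the sulfonyl sulfur S5 is flanked by two methylene carbons, C1 and C4. The remaining two ring atoms, C8 and C2, share the ring double bond. C8 carries the acetoxy group through its oxygen and is the neighbour of C1. C2 carries a methyl group and is the neighbour of C4. The two sides of the ring therefore differ only in what stands on the alkene carbon next to each methylene.

The products are `CC(=O)O[C:8]([C:2](C)=[CH2:4])=[CH2:1]` and `O=[S:5]=O`. To reach them, C4-S5 breaks and C1-S5 breaks. In the drawn structures C4-C2 rises to a double bond, and C8-C1 rises to a double bond. The bond C2-C8 drops to a single bond, and it becomes the central link of the open-chain diene.

From the structures alone, the forecaster reasoned that a loss of sulfur dioxide of this kind would pass over one saddle point and descend without a break. The forecaster argued that the climb should be costly because both bonds to sulfur must lengthen while the new pi system is still incomplete. It reasoned that the methyl and acetoxy groups should ease this cost by stabilising the developing diene. On the sequence, the forecaster pictured the emerging orbital on C4 joining an allyl-type array over C4, C2 and C8, with the acetoxy oxygen at its far end, where it could donate. The forecaster judged that stretching C1-S5 would place that oxygen on the middle carbon of the array, where it should help less. It thus expected C4-S5 to run ahead of C1-S5. The forecaster thought that bond breaking and pi formation would each be midway at the saddle, so that the transition state should be central.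

Two conventions are needed to follow the path: barriers are counted from the minimum at the reactant end of the path; unless something else is named they are given in electronic energy, in the gas phase, at B3LYP-D3(BJ)/def2-SVP, and bond orders are Wiberg bond orders in the IAO basis.

The quantities to watch on the way from the ring are the two distances from sulfur to its methylene neighbours. In the calculation, at 26% of the stretch of the path in which the bonds change the electronic energy at B3LYP-D3(BJ)/def2-SVP in the gas phase is 15.3 kcal/mol above the minimum at the reactant end of the path, with C4-S5 at 1.99 Å (bond order 0.62), C1-S5 at 2.12 Å (0.55).

The next place of interest is the crest of the profile, again with attention to the same two contacts. There, at 50% of that stretch the energy is 21.4 kcal/mol, with C4-S5 at 2.25 Å (bond order 0.37), C1-S5 at 2.39 Å (0.31). The location of the saddle point itself is also given: the transition state lies at 49% of the stretch of the path in which the bonds change. The blind forecast that the transition state would be central holds: judged by how far the bond changes have come, the transition state is central.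

For the height of the step, the path's own level yields a barrier in electronic energy above the minimum at the reactant end of the path at B3LYP-D3(BJ)/def2-SVP in the gas phase that comes to 21.3 kcal/mol. A single-point treatment on the same geometries returns a barrier in electronic energy above the minimum at the reactant end of the path at ωB97M-V/def2-TZVP//B3LYP-D3(BJ)/def2-SVP in the gas phase that comes to 35.3 kcal/mol. Concerning the height: the blind forecast of 33.0 kcal/mol for the barrier in electronic energy above the minimum at the reactant end of the path at B3LYP-D3(BJ)/def2-SVP in the gas phase was 11.7 kcal/mol too high.

What remains is how the two bonds to sulfur are spaced along the path. The computed bond orders show that C4-S5 is half changed at 49% of the stretch of the path in which the bonds change, while C1-S5 is half changed at 44% of that stretch. As to sequence, the blind forecast that C4-S5 would change before C1-S5 along the path has the numbers leaning against it: they put C1-S5 ahead, though not by enough on every measure for a firm call. The forecast that the path would run in one stage holds: along the path the bonds change in one stage.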